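`[Cl:7][C:3][Cl:6].CC(=O)[C:8]#[C:2][Si](C)(C)C`

Two bonds have to be made, C3-C8 and C3-C2, in the reaction drawn as `[Cl:7][C:3][Cl:6].CC(=O)[C:8]#[C:2][Si](C)(C)C>>CC(=O)[C:8]1=[C:2]([Si](C)(C)C)[C@@:3]1([Cl:7])[Cl:6]`. The step drawn here, read from left to right, is an addition of a singlet carbene to an alkyne (a cyclopropene forms). The left side holds two separate molecules. One is dichlorocarbene, in which C3 carries the chlorine atoms Cl6 and Cl7, has two bonds in all and bears no formal charge. The other is an alkynyl ketone with a triple bond between C8 and C2. C8 carries the acetyl group, whose carbonyl carbon is bonded directly to it, and C2 carries the trimethylsilyl group, whose silicon is bonded directly to it. Both new bonds end at C3, the one carbon of the carbene, which has four bonds on the product side. The product is a single molecule with one three-membered ring of carbon atoms. No bond is drawn as broken outright. C8-C2 is a triple bond on the left and a double bond on the right, and that double bond lies in the ring. Counted by bond order, C8 and C2 each have four bonds on both sides: each exchanges one of the three bonds to its alkyne partner for one bond to C3. Throughout this class two molecules become one; each reaction energy is the difference between the separate, relaxed molecules of the two sides: what the product side has, less what the reactant side has; the level is B3LYP-D3(BJ)/def2-SVP in the gas phase, for geometries and harmonic frequencies too; 298.15 K, every species an ideal gas at 1 atm. A correction of +15.2 kcal/mol leads from this step's reaction energy of -71.4 kcal/mol in electronic energy to -56.2 kcal/mol in free energy. The entropy term alone comes to +12.5 kcal/mol: the product is one molecule where two moved and turned freely, and that motion is now vibration; zero-point energy and thermal enthalpy make up the other +2.7 kcal/mol of the correction. Across all classes, over 22,021 computed steps in which two molecules become one (none larger than 28 non-hydrogen atoms), the median correction is +18.1 kcal/mol, four in five from +16.1 kcal/mol to +19.7 kcal/mol; without a class to go by, the estimate is the electronic reaction energy plus 18.1 kcal/mol, give or take 2.0 kcal/mol. That count is mostly of cycloadditions, though, and a whole class of any kind can lie outside its margin, often at about 15 kcal/mol. Within the class, over 239 counted steps, the correction has its median at +16.0 kcal/mol; +15.2 kcal/mol to +16.9 kcal/mol holds four of five; this step lies at the lower end of that range. Knowing the class sharpens the estimate: add 16.0 kcal/mol to the electronic reaction energy of a further step to reach the one in free energy, margin 0.9 kcal/mol (how far that range reaches from its median); what the margin covers is the correction's spread, not the error of a reaction energy. Here the rule by the count of molecules yields -53.3 kcal/mol and the calculation -56.2 kcal/mol: a gap of 2.9 kcal/mol, outside that rule's margin of 2.0 kcal/mol. The class's rule on this step: -71.4 kcal/mol plus 16.0 kcal/mol gives -55.4 kcal/mol, 0.8 kcal/mol from the computed -56.2 kcal/mol, inside the class's margin of 0.9 kcal/mol; here the class's rule comes nearer. B3LYP-D3(BJ)/def2-SVP puts this step's electronic reaction energy too low: on the same geometries ωB97M-V/def2-TZVP gives -65.4 kcal/mol.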